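Which groups sit on the reacting atoms? The step as drawn is `COC[CH2:5][OH:6].C[C:7](C(F)(F)F)=[O:8]>>COC[CH:5]=[O:6].C[C@H:7](C(F)(F)F)[OH:8]`.

As drawn, from left to right, this step is an uncatalysed transfer of two hydrogens from an alcohol to a carbonyl group.

Which molecule gives up the hydrogens? It is the alcohol `COC[CH2:5][OH:6]`. Its carbinol carbon C5 carries the hydroxyl group, made up of O6 and H6, along with H5, a second hydrogen and a methylene group. That methylene group bears a methoxy group.

Which molecule takes them up? It is the ketone `C[C:7](=[O:8])C(F)(F)F`. Its carbonyl carbon C7 is double-bonded to O8 and carries a methyl group and a trifluoromethyl group.

Which bonds change? H5 passes from C5 to C7: H5-C5 breaks and H5-C7 forms. H6 passes from O6 to O8: O6-H6 breaks and H6-O8 forms. C5-O6 rises to a double bond. C7-O8 drops to a single bond.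

What stands on the product side? The alcohol has become the aldehyde `COCC=O`, and the ketone has become the alcohol `C[C@@H:7]([OH:8])C(F)(F)F`. In that alcohol, C7 carries four different groups and is drawn with one defined configuration.

One level serves throughout, B3LYP-D3(BJ)/def2-SVP, and the energies are electronic; as its zero a barrier has the separated molecules; the geometries are those optimised in the gas phase, and a solvent model enters by single-point energies on them. From the gas phase to a conductor-like polarizable continuum model of toluene this step's barrier goes from 20.2 kcal/mol to 21.4 kcal/mol; the shift with the change of medium is +1.2 kcal/mol. In the class as counted, 249 steps, the median of the shifts is +1.4 kcal/mol, and +1.0 kcal/mol to +1.7 kcal/mol is the span of eight in ten; this step, itself counted, lies within that span. With a further step of the class in view, the barrier in the conductor-like model of toluene is estimated as the one in the gas phase plus 1.4 kcal/mol; the margin on that is 0.4 kcal/mol (so far does the span reach from its median); what the margin covers is the shift's spread among the counted steps, not a model's error. This step's barrier by the rule is 20.2 kcal/mol plus 1.4 kcal/mol, which is 21.6 kcal/mol, while the conductor-like model of toluene gives 21.4 kcal/mol, so that 0.2 kcal/mol lies between the two, inside the margin; had nothing been added, 1.2 kcal/mol would lie between the two. With the geometries unchanged, a better level, ωB97M-V/def2-TZVP, gives this step a gas-phase barrier of 30.1 kcal/mol.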